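Which number is "the barrier" of this step, when one saddle point can be quoted in several ways?

Start with the bonds. Going from `[CH2:11]=[CH:4][CH2:5][O:7][c:8]1[cH:6][cH:9][cH:1]c(-c2ccc(F)cc2)c1` to `[CH2:5]=[CH:4][CH2:11][C@@H:6]1[CH:9]=[CH:1]C(c2ccc(F)cc2)=C[C:8]1=[O:7]`, C6-C11 forms and O7-C5 breaks. C8-O7 rises to a double bond, and C5-C4 rises to a double bond, while C4-C11 drops to a single bond. In the ring, C6-C8 and C6-C9 drop to single bonds and C9-C1 rises to a double bond. At the transition state six of the eight labelled atoms form a ring, a boat, and a bond that changes lies outside it.

The step drawn here, read from left to right, is a Claisen-type [3,3]-sigmatropic rearrangement of an allyl vinyl or allyl aryl ether, sulfide or amine.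

So let us put the questions. How high is the saddle point? What becomes of that number as we move from one kind of energy to the next? And from which point on the path is it counted?

We begin by fixing the convention: unless something else is named, an energy here is an electronic energy at ωB97M-V/def2-TZVP on geometries from B3LYP-D3(BJ)/def2-SVP in the gas phase, and a barrier is counted from the reactant at its lowest located minimum. On that footing the calculation finds a barrier of 45.1 kcal/mol in electronic energy above the reactant at its lowest located minimum at ωB97M-V/def2-TZVP//B3LYP-D3(BJ)/def2-SVP in the gas phase.

Now walk through the kinds of energy. The first stop brings in zero-point energy, with a barrier of 43.3 kcal/mol in electronic energy with zero-point energy above the reactant at its lowest located minimum at ωB97M-V/def2-TZVP//B3LYP-D3(BJ)/def2-SVP in the gas phase. Next comes a barrier of 43.1 kcal/mol in enthalpy above the reactant at its lowest located minimum at ωB97M-V/def2-TZVP//B3LYP-D3(BJ)/def2-SVP in the gas phase.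

The free energy of activation is the free-energy difference between the saddle point and the reactant, the quantity that rate theory takes as its input. With harmonic modes, the step has a barrier of 44.1 kcal/mol in free energy (harmonic, 1 atm) above the reactant at its lowest located minimum at ωB97M-V/def2-TZVP//B3LYP-D3(BJ)/def2-SVP in the gas phase. Going from electronic energy to free energy (harmonic, 1 atm) at B3LYP-D3(BJ)/def2-SVP in the gas phase moves the barrier, counted from the reactant at its lowest located minimum, by 1.0 kcal/mol, which counts as about the same. Low modes are the next thing to change, and that treatment yields a barrier of 43.8 kcal/mol in free energy (low modes after Grimme, 1 atm) above the reactant at its lowest located minimum at ωB97M-V/def2-TZVP//B3LYP-D3(BJ)/def2-SVP in the gas phase.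

The standard state is the last variable of this kind. With harmonic modes, the new state gives a barrier of 44.1 kcal/mol in free energy (harmonic, 1 M) above the reactant at its lowest located minimum at ωB97M-V/def2-TZVP//B3LYP-D3(BJ)/def2-SVP in the gas phase. Treating the low modes as before, we arrive at a barrier of 43.8 kcal/mol in free energy (low modes after Grimme, 1 M) above the reactant at its lowest located minimum at ωB97M-V/def2-TZVP//B3LYP-D3(BJ)/def2-SVP in the gas phase.

One question is left: where does the count start? Every number so far uses the zero named in our convention. The minimum at the reactant end of the path is a starting point of its own. Counted from there, the same saddle point has a barrier of 44.4 kcal/mol in electronic energy above the minimum at the reactant end of the path at ωB97M-V/def2-TZVP//B3LYP-D3(BJ)/def2-SVP in the gas phase.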